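`c1c(cccc1)-c1[cH:8][n:3]2[c:7]([cH:2]sc2n1)-[c:5]1[c:9](ccc[cH:4]1)[F:1]`

The molecule is built on a five-membered ring holding sulfur and a five-membered imidazole ring, fused across the bond between the bridgehead N3 and a carbon that also bears the sulfur. A phenyl ring sits on the imidazole ring, and a benzene ring bearing fluorine hangs from C7 of the sulfur ring. The structure is `c1c(cccc1)-c1[cH:8][n:3]2[c:7]([cH:2]sc2n1)-[c:5]1[c:9](ccc[cH:4]1)[F:1]`. The moving part is the bond C5-C7, which joins that benzene ring to the fused pair, and the phenyl ring lies far from it. What happens here is a turn about the bond between two aromatic rings, through the plane. Around C5-C7, C4 bears a hydrogen, C9 bears a fluorine, C2 bears a hydrogen and N3 belongs to a fused ring. The coordinates and energies rest on a neural network potential named OrbMol v2. In the flat form C9 lines up with C2, and C4 with N3. A second flat form, C9 beside N3, was left out.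

The forecaster began from the neighbours of the benzene ring and saw that H8, across the bridgehead N3, stood to it as a peri-like neighbour. It reasoned that two fused five-membered rings splay their outer substituents apart, which let H8 lean away and left a contact softer than in a fused pair of six-membered rings, though still real. On the fluorine side it judged that the wide exterior angle gave room and that the polarised H2 offered a mildly attractive contact, costing little. The main penalty, it thought, lay on the other side, where H4 pressed toward H8 across N3 in a hydrogen-hydrogen contact comparable to or slightly worse than that in flat biphenyl. Conjugation between the electron-rich bicycle and the aryl ring seemed to offset part of this cost, favouring a partial twist at the minimum over a perpendicular one. It therefore took this flat form to be the favourable one, with the small fluorine on the open side, and looked for a low barrier. The phenyl group on the far ring, it decided, played no direct part.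

The calculation now takes over from the forecast. The potential imitates ωB97M-V with def2-TZVPD. The twist of one ring against the other reads 0° at the top, against about 40° at the outset and about 40° at the finish. The scale is gas-phase electronic energy, from the starting form. The passage costs a climb of 3.7 kcal/mol to the saddle point. The barrier rests on a single starting conformer. The end lies at 0.0 kcal/mol against the start, which counts as level. The guess for the barrier, 2.2 kcal/mol, came out 1.5 kcal/mol too low.

The geometry at the saddle point completes the answer. At the top the torsion C9-C5-C7-N3 comes to 180°. Where C9 passes C2, F1···H2 closes to 2.09 Å at the top. Where C4 passes N3, the nearest approach is H4···H8 at 1.78 Å. At the outset C5-C7 is 1.47 Å, at the top 1.48 Å, at the finish 1.47 Å. At the outset the angle C4-C5-C7 is 121°, at the top 123°, at the finish 121°. The remaining verdict concerns the starting geometry. On the twist at the start the forecaster named 42°, which is about 2° too wide.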